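A: Take `CO[C@H:4]([CH:2]=[CH2:8])[O:6][C:5](N(C)C)=[CH2:1]>>CO/[CH:4]=[CH:2]\[CH2:8][CH2:1][C:5](N(C)C)=[O:6]`. C1-C8 has to form and O6-C4 has to break.

B: Where do those four atoms sit in the reactant?

A: C1 is the methylene end of the double bond C1-C5. C5 also carries the dimethylamino group and O6. O6 links C5 to C4, and C4 carries a methoxy group, a hydrogen and a vinyl group, whose inner carbon is C2 and whose methylene end is C8.

B: Then read along the chain: C1, C5, O6, C4, C2, C8. That is six atoms with a double bond at each end, and the bond to be broken is the one in the middle.

A: Yes. The two methylene ends, C1 and C8, are the atoms that join, and O6-C4 is the link that goes.

B: What becomes of the double bonds?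

A: C1-C5 drops to a single bond and C2-C8 drops to a single bond. C5-O6 rises to a double bond and C4-C2 rises to a double bond. The count of double bonds stays at two, at new places in the chain.

B: And the hydrogens?

A: None moves. C1 and C8 end as the two methylene groups of a new chain running from C2 to C5. C5 ends as the carbon of a dimethylamide group, with O6 as its carbonyl oxygen. The methoxy group stays on C4.

B: C4 is a stereocentre in the reactant, with four different groups on it. What is it in the product?

A: A doubly bonded carbon with a methoxy group and a hydrogen, and a stereocentre no longer.

B: What shape do the reacting atoms take on the way?

A: At the transition state the six reacting atoms form a ring, and the ring is a chair. C1, C5, O6, C4, C2 and C8 are its members, with C1-C8 forming and O6-C4 breaking in the same step.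

B: How high is that step?

A: Each number in a solvent rests on single points at the gas-phase geometries, in electronic energy at B3LYP-D3(BJ)/def2-SVP, and is set against the gas phase; the barrier is counted from the minimum at the reactant end of the path; up to 0.5 kcal/mol counts as about the same.

B: The calculation finds a barrier of 20.1 kcal/mol in the gas phase.

A: With the conductor-like model, acetonitrile lowers the barrier by 1.2 kcal/mol; toluene lowers it by 0.7 kcal/mol.

B: With SMD, acetonitrile lowers the barrier by 1.1 kcal/mol; toluene lowers it by 0.9 kcal/mol.

A: Which of the two continuum models is used, the conductor-like one or SMD, moves the barrier by no more than 0.5 kcal/mol for either solvent.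

B: The charges are IAO charges.

A: The labelled atoms are the six of the chain as drawn, C1, C5, O6, C4, C2 and C8: C1-C8 forms, O6-C4 breaks, C5-O6 rises to a double bond, C4-C2 rises to a double bond, C1-C5 drops to a single bond and C2-C8 drops to a single bond.

B: At the transition state the labelled atoms bear about as much charge, signs aside, as at the reactant end of the path.

A: Of every 100 steps computed alike whose labelled atoms bear about as much charge, signs aside, at the transition state, acetonitrile in the conductor-like model lowers the barrier in 51, leaves it about the same in 33 and raises it in 16: this step is one of the 51 with the lower barrier; in SMD acetonitrile lowers this step's barrier.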